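`N#C[C:9]1=[CH:2][C@:7]2(c3ccccc3)[CH2:10][CH2:1][C@H:11]1[CH:8]=[CH:6]2`

C7-C10 and C11-C1 are the two bonds that have to break, and no new link forms between atoms that start apart: `N#C[C:9]1=[CH:2][C@:7]2(c3ccccc3)[CH2:10][CH2:1][C@H:11]1[CH:8]=[CH:6]2>>N#C[c:9]1[cH:11][cH:8][cH:6][c:7](-c2ccccc2)[cH:2]1.[CH2:1]=[CH2:10]`. As drawn, from left to right, this step is a retro-Diels-Alder loss of an alkene from a bicyclooctadiene to an arene.

The reactant has two ring-junction carbons, C7 and C11, tied to each other by three two-carbon links. One link is a saturated pair of methylene carbons, C10 on C7 and C1 on C11, joined by the C1-C10 single bond. The second is the C6-C8 double bond, with C6 on C7 and C8 on C11. The third is the C9-C2 double bond, with C2 on C7 and C9 on C11. C7 carries the phenyl group and no hydrogen, while C11 carries one hydrogen. The cyano group stands on C9, the neighbour of C11, and C2, C6 and C8 each carry one hydrogen.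

The two methylene carbons leave as one molecule, ethene, and C1-C10 rises to a double bond. The six carbons left behind, C7, C2, C9, C11, C8 and C6, make up the ring of the arene. C7-C2, C7-C6, C11-C9 and C8-C11 are single bonds in the reactant and ring bonds of the arene in the product, as are the former double bonds C9-C2 and C6-C8. In that product, C2 stands between the carbon with the cyano group and the carbon with the phenyl group, a meta arrangement.

No structure was relaxed in a solvent model: each such model acts on the gas-phase geometries as they are; the barriers told here are electronic energies, all at B3LYP-D3(BJ)/def2-SVP; every barrier is taken from the reactant at its lowest located minimum. This step's barrier is 26.5 kcal/mol in the gas phase and 25.6 kcal/mol in a conductor-like polarizable continuum model of acetonitrile, a shift of -0.9 kcal/mol with the change of medium. Taking the 158 counted steps of the class together, a median shift of -0.7 kcal/mol is found, and a span of -1.2 kcal/mol to -0.1 kcal/mol for eight of ten; this step is one of the counted; it lies within that span. Should a further step of the class come up, the estimate of the barrier in the conductor-like model of acetonitrile is the value in the gas phase less 0.7 kcal/mol; the margin on that is 0.6 kcal/mol (so far does the span reach from its median); no error of a continuum model is in that margin, only the spread of the shift; more than half of the median shift is margin here (0.6 kcal/mol of 0.7 kcal/mol): the direction carries to a further step, the size much less so. Carried out on this step, the rule gives 26.5 kcal/mol less 0.7 kcal/mol, that is 25.8 kcal/mol; computed in the conductor-like model of acetonitrile, the barrier is 25.6 kcal/mol; the two lie 0.2 kcal/mol apart, inside the margin; with nothing taken off the gap would be 0.9 kcal/mol. This step's gas-phase barrier is better taken from ωB97M-V/def2-TZVP, which on the same geometries gives 33.9 kcal/mol.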